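`C[C:4]1=N[CH:7]=[N:5][C:3]1=O`

Student: If I read a barrier for this ring contraction in a paper, how much does the number depend on the level that produced it?

Tutor: Start with the ring of four atoms in which the bonds change at the saddle point: C4, C3, N5 and C7. To see where these atoms come from, look at the reactant `C[C:4]1=N[CH:7]=[N:5][C:3]1=O`. It is a ring of five atoms as drawn. C4 carries the methyl group and is joined to the carbonyl carbon C3. C3 is joined to N5, and N5 is double-bonded to C7, the carbon with the hydrogen. The remaining ring nitrogen links C7 back to C4.

Now look at the product `C[C:4]1=N[CH:7]1[N:5]=[C:3]=O`. C3-C4 breaks, so the carbonyl carbon leaves the ring. C4-C7 forms, and with the unlabelled nitrogen this closes a ring of three atoms as drawn. C7-N5 drops to a single bond, and C3-N5 rises to a double bond, so N5, C3 and the oxygen now hang from C7 as an isocyanate group. The whole step is `C[C:4]1=N[CH:7]=[N:5][C:3]1=O>>C[C:4]1=N[CH:7]1[N:5]=[C:3]=O`.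

The saddle point and the minima on both sides of it were optimised at B3LYP-D3(BJ)/def2-SVP, and every other level here is a single point on those structures. That leaves your question in three parts. How high is the barrier at each level? What is the reaction energy at each level? And how large is each shift against the level of the geometries?

One convention before any energy: unless something else is named, an energy here is an electronic energy at B3LYP-D3(BJ)/def2-SVP in the gas phase, and a barrier is counted from the minimum at the reactant end of the path.

As for the barrier, keeping the structures of the saddle point and of the minima on both sides as B3LYP-D3(BJ)/def2-SVP gave them, the barrier in electronic energy above the minimum at the reactant end of the path in the gas phase is 68.2 kcal/mol at B3LYP-D3(BJ)/def2-SVP, 67.8 kcal/mol at B3LYP/def2-SVP, 68.1 kcal/mol at M06-2X/def2-TZVP and 69.1 kcal/mol at ωB97M-V/def2-TZVP.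

The reaction energies come next, in the same order of levels. At the level of the geometries the step has a reaction energy of 15.4 kcal/mol in electronic energy between the minima at the two ends of the path at B3LYP-D3(BJ)/def2-SVP in the gas phase. With the dispersion term left out, the calculation gives a reaction energy of 14.4 kcal/mol in electronic energy between the minima at the two ends of the path at B3LYP/def2-SVP//B3LYP-D3(BJ)/def2-SVP in the gas phase. The next single point yields a reaction energy of 13.7 kcal/mol in electronic energy between the minima at the two ends of the path at M06-2X/def2-TZVP//B3LYP-D3(BJ)/def2-SVP in the gas phase. The final one comes out as a reaction energy of 18.3 kcal/mol in electronic energy between the minima at the two ends of the path at ωB97M-V/def2-TZVP//B3LYP-D3(BJ)/def2-SVP in the gas phase.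

Now the shifts of the barrier. For the dispersion term, at B3LYP-D3(BJ)/def2-SVP, in electronic energy, the D3(BJ) dispersion term moves the barrier, counted from the minimum at the reactant end of the path, by 0.3 kcal/mol, which counts as about the same. Turning to the two other levels, set against B3LYP-D3(BJ)/def2-SVP, M06-2X/def2-TZVP//B3LYP-D3(BJ)/def2-SVP moves the barrier, counted from the minimum at the reactant end of the path, by 0.0 kcal/mol, which counts as about the same, both in electronic energy in the gas phase. Finally, set against B3LYP-D3(BJ)/def2-SVP, ωB97M-V/def2-TZVP//B3LYP-D3(BJ)/def2-SVP moves the barrier, counted from the minimum at the reactant end of the path, by 0.9 kcal/mol, which counts as about the same, both in electronic energy in the gas phase.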